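`O=[N+]([O-])c1cccc([C:8]2=[C:9](C(F)(F)F)[CH2:7][C:6](=[O:5])[CH2:3]2)c1`

C3-C6 and C7-C6 have to break, both at the carbonyl carbon C6, and as drawn no new bond forms. C3-C8 and C9-C7 each rise to a double bond, C8-C9 drops to a single bond, C6-O5 rises to a triple bond, and C6 leaves with O5 as carbon monoxide. The two reactions to keep side by side are `O=[N+]([O-])c1cccc([C:8]2=[C:9](C(F)(F)F)[CH2:7][C:6](=[O:5])[CH2:3]2)c1>>[O+:5]#[C-:6].O=[N+]([O-])c1cccc([C:8](=[CH2:3])[C:9](C(F)(F)F)=[CH2:7])c1` and `FC(F)(F)[C:9]1=[C:8](c2ccccn2)[CH2:3][C:6](=[O:5])[CH2:7]1>>[O+:5]#[C-:6].FC(F)(F)[C:9]([C:8](c1ccccn1)=[CH2:3])=[CH2:7]`.

The ketone ring has five atoms. Going round it: C6 is bonded to C3 and C7, C3 to C8, C7 to C9, and C8 to C9. One thing differs between the two members, the group on C8: 3-nitrophenyl in one, 2-pyridyl in the other. In the 3-nitrophenyl group the nitro group sits meta to the bond to C8. In the 2-pyridyl group the ring nitrogen is directly bonded to the carbon attached to C8.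

C8 is in neither breaking bond. It is bonded directly to C3, though, and C3 loses its bond to C6, while C6 itself is two bonds away from C8. C8 also sits in both C3-C8 and C8-C9. The trifluoromethyl group on C9 is the same in both members, and C9 is the neighbour of C7.

What does the swap do to the barrier? Does it reach C3-C6, the breaking bond on the group's side, or C7-C6 across the ring? And how evenly do the two bonds go in each member?

Barrier to begin with. Unless something else is named, an energy here is an electronic energy at ωB97M-V/def2-TZVP on geometries from B3LYP-D3(BJ)/def2-SVP in the gas phase, and a barrier is counted from the reactant at its lowest located minimum. In the calculation, the barrier in electronic energy above the reactant at its lowest located minimum at ωB97M-V/def2-TZVP//B3LYP-D3(BJ)/def2-SVP in the gas phase of the 2-pyridyl member lies 1.1 kcal/mol above that of the 3-nitrophenyl member.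

Now the transition states, one bond at a time, starting with C3-C6 on the group's side. Bond orders are Wiberg bond orders in the IAO basis, at B3LYP-D3(BJ)/def2-SVP. Across the two saddle points, the two members are about the same in the C3-C6 distance, the mean share of their change in bond order that the two breaking bonds have made and the synchronicity, all at the transition state.

C7-C6 is the bond across the ring from the group. Here, C7-C6 at the transition state of the 3-nitrophenyl member, 2.13 Å, is shorter than that bond at the transition state of the 2-pyridyl member, 2.18 Å. Within each member, C3-C6 at the transition state of the 3-nitrophenyl member, 2.13 Å, and C7-C6, 2.13 Å, are about the same, while C3-C6 at the transition state of the 2-pyridyl member, 2.11 Å, is shorter than C7-C6, 2.18 Å.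

How far has each bond come inside its own member? C3-C6 and C7-C6 are about equally far along at the transition state of the 3-nitrophenyl member, and at the transition state of the 2-pyridyl member, C7-C6 and C3-C6 are about equally far along.

Where does the step end, with carbon monoxide gone and both methylene ends in place? The reaction energy in electronic energy between the separate, relaxed molecules of the two sides at ωB97M-V/def2-TZVP//B3LYP-D3(BJ)/def2-SVP in the gas phase for the 3-nitrophenyl member, 25.6 kcal/mol, is lower than that for the 2-pyridyl member, 26.8 kcal/mol.

Last, the two barriers once again. The barrier in electronic energy above the reactant at its lowest located minimum at B3LYP-D3(BJ)/def2-SVP in the gas phase for the 3-nitrophenyl member, 54.9 kcal/mol, and that for the 2-pyridyl member, 55.5 kcal/mol, are about the same.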